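Which bonds does this step make and break, and what stands at its reacting atoms? In the carbodiimide `C[N:2]=[C:6]=Nc1cccc(F)c1`, C6 is the central carbon, doubly bonded to two nitrogens. One of them, N2, bears a methyl group; the other bears a phenyl ring with fluorine meta to that nitrogen. The partner `[O:9]=[CH:1][OH:8]` is formic acid: C1 bears one hydrogen, the doubly bonded O9 and the hydroxyl oxygen O8, which holds H8. As drawn, the step reads `C[N:2]=[C:6]=Nc1cccc(F)c1.[O:9]=[CH:1][OH:8]>>C[NH:2]/[C:6](=N/c1cccc(F)c1)[O:9][CH:1]=[O:8]`. The step drawn here, read from left to right, is an addition of a carboxylic acid to a carbodiimide over a ring of six, giving the O-acylisourea. The product, `C[NH:2]/[C:6](=N/c1cccc(F)c1)[O:9][CH:1]=[O:8]`, holds all the atoms of both reactants in one molecule. Two bonds are new, N2-H8 and C6-O9, and one is gone, O8-H8: H8 passes from O8 to N2. N2-C6 drops to a single bond, and N2 now carries the methyl group, the former H8 and C6. O9-C1 drops to a single bond, and C1-O8 rises to a double bond. O8 is now the carbonyl oxygen of a formyl group on O9. C6 has three neighbours on the product side: N2, O9 and the nitrogen of the aryl group. Reaction energies are differences between the separate, relaxed molecules of the two sides; the two levels differ in how the energy is computed, not in the structures: the geometries are those of B3LYP-D3(BJ)/def2-SVP; all energies are electronic energies in the gas phase. From M06-2X/def2-TZVP to ωB97M-V/def2-TZVP this step's reaction energy goes from -17.4 kcal/mol to -18.4 kcal/mol; the shift is -1.0 kcal/mol. Within the class, over 71 counted steps, the shift has a median of -1.1 kcal/mol, eight of ten from -1.4 kcal/mol to -0.8 kcal/mol; not among those counted, this step lies inside that span. For a further step of this class, its reaction energy at M06-2X/def2-TZVP less 1.1 kcal/mol stands for the one at ωB97M-V/def2-TZVP; 0.3 kcal/mol is the margin (how far that span reaches from its median); it is the shift's spread that the margin measures: how near either level comes to the true value is another matter. Worked on this step, -17.4 kcal/mol less 1.1 kcal/mol makes -18.5 kcal/mol; the value computed at ωB97M-V/def2-TZVP is -18.4 kcal/mol; the difference, 0.1 kcal/mol, is inside the margin; without the median shift the two values lie 1.0 kcal/mol apart.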